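What sits on and next to the reacting atoms of `C[C:8]#[N+:6][N-:4]/[C:9](C)=[N:2]/CC#N>>C[c:8]1[n:6][n:4][c:9](C)[n:2]1CC#N`?

As drawn, from left to right, this step is a ring closure of an N-imidoyl nitrile imine to a 4H-1,2,4-triazole.

C8 carries a methyl group and is the carbon end of the nitrile imine unit. It is triply bonded to N6, which bears the formal positive charge. N4 bears the formal negative charge and is joined to N6 and to C9. C9 carries the second methyl group and is double-bonded to N2. N2 carries a methylene group, and that methylene group bears a cyano group.

Which atoms become bonded? C8 and N2 stand at the two ends of the chain of five atoms, and C8-N2 forms. It is the one bond that forms, and none breaks.

What becomes of the bonds along the chain? N4-C9 rises to a double bond. C9-N2 drops to a single bond. C8-N6 is drawn triple in the reactant and double in the product, with the ring written in alternating bonds.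

What does the product look like? Its ring has five members, three nitrogens and two carbons. N2 is bonded to C8, C9 and the methylene carbon, and no formal charge remains.

Every structure stays as optimised in the gas phase; a solvent model changes the energy alone; each barrier stands above the reactant at its lowest located minimum; barriers are told in electronic energy, at B3LYP-D3(BJ)/def2-SVP.

This step's barrier stands at 4.7 kcal/mol in the gas phase and at 5.4 kcal/mol in a conductor-like polarizable continuum model of toluene: the change of medium shifts the barrier by +0.7 kcal/mol.

In the class as counted, 44 steps, the shifts centre on a median of +0.5 kcal/mol, with eight of ten inside +0.2 kcal/mol to +0.8 kcal/mol; this step, itself counted, lies within that span.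

Should a further step of the class come up, its barrier in the gas phase plus 0.5 kcal/mol stands for the one in the conductor-like model of toluene, plus or minus 0.3 kcal/mol, the span's greatest distance from the median; what the margin covers is the shift's spread among the counted steps, not a model's error; the margin of this class is larger than half of its median shift (0.3 kcal/mol against 0.5 kcal/mol): in eight of ten counted steps the barrier shifts the same way, by +0.2 kcal/mol at one end and +0.8 kcal/mol at the other.

Worked through for this step, 4.7 kcal/mol plus 0.5 kcal/mol equals 5.2 kcal/mol; the calculation in the conductor-like model of toluene gives 5.4 kcal/mol, a distance of 0.2 kcal/mol, inside the margin; the barrier in the gas phase, left as it is, lies 0.7 kcal/mol from the value computed in the conductor-like model of toluene.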